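Which bonds have to change in `C[CH:1](C)[C:7]1([S@:6](C)=[O:2])CCC1>>C[C:1](C)=[C:7]1CCC1.C[S:6][OH:2]`? Reading the two sides against each other, H1-O2 forms, H1-C1 breaks and C7-S6 breaks. C1-C7 rises to a double bond, and S6-O2 drops to a single bond. Now the atoms themselves. C7 is a member of a four-membered carbon ring and carries S6, which bears a methyl group and a double bond to O2. C1 is bonded to C7 and bears two methyl groups and H1. On the right, the ring survives in `C[C:1](C)=[C:7]1CCC1`, while S6 departs with its methyl group and O2, and O2 now holds the former H1 in `CSO`. The step drawn here, read from left to right, is a sulfoxide syn elimination.

A sceptic asks next what a barrier for this change is a barrier of. It has to come with the name of a level. The saddle point and the minima on both sides were optimised at B3LYP-D3(BJ)/def2-SVP in gas phase, and every other level here is a single point on those geometries. Here the level is B3LYP-D3(BJ)/def2-SVP in the gas phase, energies are told in electronic energy and a barrier is measured from the reactant at its lowest located minimum, save where something else is named. How far does the number for this one saddle point differ from level to level? And how high is the barrier at each of them?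

Start with the shifts, and with the level whose name changes the basis set alone. Going from B3LYP-D3(BJ)/def2-SVP to B3LYP-D3(BJ)/6-31G(d)//B3LYP-D3(BJ)/def2-SVP, in electronic energy in the gas phase, raises the barrier, counted from the reactant at its lowest located minimum, by 3.0 kcal/mol. The remaining level has another name for both parts, functional and basis set. Going from B3LYP-D3(BJ)/def2-SVP to ωB97M-V/def2-TZVP//B3LYP-D3(BJ)/def2-SVP, in electronic energy in the gas phase, raises the barrier, counted from the reactant at its lowest located minimum, by 12.4 kcal/mol.

A shift leaves the barriers themselves still to be stated, so they come now, beginning from the level of the geometry. Level after level on the same structures (the saddle point and the minima on both sides, from B3LYP-D3(BJ)/def2-SVP), the barrier in electronic energy above the reactant at its lowest located minimum in the gas phase reads 25.0 kcal/mol at B3LYP-D3(BJ)/def2-SVP, 28.0 kcal/mol at B3LYP-D3(BJ)/6-31G(d) and 37.4 kcal/mol at ωB97M-V/def2-TZVP.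

One question remains: what energy separates the two sides of the drawing once the molecules have parted? The calculation assigns the step a reaction energy of 11.3 kcal/mol between the separate, relaxed molecules of the two sides, in electronic energy at B3LYP-D3(BJ)/def2-SVP in the gas phase. Beside that entry stands a reaction energy of 14.0 kcal/mol between the separate, relaxed molecules of the two sides, in electronic energy at B3LYP-D3(BJ)/6-31G(d)//B3LYP-D3(BJ)/def2-SVP in the gas phase. The last entry is a reaction energy of 17.8 kcal/mol between the separate, relaxed molecules of the two sides, in electronic energy at ωB97M-V/def2-TZVP//B3LYP-D3(BJ)/def2-SVP in the gas phase.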